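`CCC/[C:3](C)=[S+:2]/[O-:5].N#CC[C:9]#[CH:6]`

Notes to self on one saddle point and its many barriers. Ring first: C3, S2, O5, C6 and C9 are the five atoms in which the bonds change in `CCC/[C:3](C)=[S+:2]/[O-:5].N#CC[C:9]#[CH:6]>>CCC[C@:3]1(C)[S:2][O:5][CH:6]=[C:9]1CC#N`. On the left, C3 carries a propyl and a methyl group and is doubly bonded to S2, and S2 carries O5, with the plus charge on sulfur and the minus charge on oxygen. In the other partner, C6 is the alkyne end with the hydrogen, and C9 carries the methylene with the cyano group. Two bonds form: C3-C9 and O5-C6. C3-S2, drawn double, drops to a single bond. C9-C6 is triple on the left and double on the right. The step drawn here, read from left to right, is a 1,3-dipolar cycloaddition of a sulfine (a thiocarbonyl oxide) to an alkyne. This sulfine has two forms, and this step starts from the one with the larger group on carbon across from the oxygen; its barrier and reaction energy count from that form alone.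

How high is the barrier? And what exactly does that number stand for? How far does it move once vibrations enter, and how far when the zero moves from the separated molecules to their complex?

Convention for these notes: the level is ωB97M-V/def2-TZVP//B3LYP-D3(BJ)/def2-SVP in the gas phase, the energies are given in electronic energy and a barrier is counted from the separated molecules, unless something else is named. The bare starting value for this step is a barrier of 24.5 kcal/mol above the separated molecules, in electronic energy at ωB97M-V/def2-TZVP//B3LYP-D3(BJ)/def2-SVP in the gas phase.

Now the kinds of energy, one layer at a time. First layer: the step has a barrier of 25.8 kcal/mol above the separated molecules, in electronic energy with zero-point energy at ωB97M-V/def2-TZVP//B3LYP-D3(BJ)/def2-SVP in the gas phase. Second layer: it has a barrier of 25.2 kcal/mol above the separated molecules, in enthalpy at ωB97M-V/def2-TZVP//B3LYP-D3(BJ)/def2-SVP in the gas phase. Third layer: it has a barrier of 38.8 kcal/mol above the separated molecules, in free energy (harmonic, 1 atm) at ωB97M-V/def2-TZVP//B3LYP-D3(BJ)/def2-SVP in the gas phase.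

The soft vibrations need their own treatment. The treatment of low modes after Grimme gives each vibration an entropy between that of a harmonic oscillator and that of a free rotor, the softer the vibration the closer to the rotor, while zero-point energy and enthalpy stay harmonic. With that treatment the step has a barrier of 39.5 kcal/mol above the separated molecules, in free energy (low modes after Grimme, 1 atm) at ωB97M-V/def2-TZVP//B3LYP-D3(BJ)/def2-SVP in the gas phase.

The standard state is the last thing to change. The harmonic count then comes to a barrier of 36.9 kcal/mol above the separated molecules, in free energy (harmonic, 1 M) at ωB97M-V/def2-TZVP//B3LYP-D3(BJ)/def2-SVP in the gas phase. The count after Grimme comes to a barrier of 37.6 kcal/mol above the separated molecules, in free energy (low modes after Grimme, 1 M) at ωB97M-V/def2-TZVP//B3LYP-D3(BJ)/def2-SVP in the gas phase.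

All of that starts from the separated molecules. The two partners also form a complex, and that minimum is a starting point of its own. Counted from there, the step has a barrier of 31.5 kcal/mol above the complex of the two partners, in electronic energy at ωB97M-V/def2-TZVP//B3LYP-D3(BJ)/def2-SVP in the gas phase. The count after Grimme from the same complex gives a barrier of 33.6 kcal/mol above the complex of the two partners, in free energy (low modes after Grimme, 1 M) at ωB97M-V/def2-TZVP//B3LYP-D3(BJ)/def2-SVP in the gas phase.

Those are still numbers for one and the same saddle point. How far apart do the two zeros lie? Counted from the complex of the two partners the barrier in electronic energy at B3LYP-D3(BJ)/def2-SVP in the gas phase is 10.0 kcal/mol higher than counted from the separated molecules. One caution: in a basis of this size each partner borrows the other's basis functions once the two are close, which lowers the complex and the transition state by a few kcal/mol against the separated molecules (basis-set superposition).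

Now the end of the path, the ring `CCC[C@:3]1(C)[S:2][O:5][CH:6]=[C:9]1CC#N`, with C3-C9 and O5-C6 in place. The step has a reaction energy of -42.1 kcal/mol between the minima at the two ends of the path, in electronic energy at ωB97M-V/def2-TZVP//B3LYP-D3(BJ)/def2-SVP in the gas phase. It also has a reaction energy of -50.6 kcal/mol between the minima at the two ends of the path, in electronic energy at B3LYP-D3(BJ)/def2-SVP in the gas phase.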